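The bonds that have to be made and broken are read off the labelled reaction: `CC[C:5]#[N+:7][O-:6].CO/[CH:8]=[CH:1]/C#N>>CC[C:5]1=[N:7][O:6][C@H:8](OC)[C@H:1]1C#N`. The step drawn here, read from left to right, is a 1,3-dipolar cycloaddition of a nitrile oxide to an alkene.

Two bonds form. C5-C1 joins the carbon of the nitrile oxide to the alkene carbon that bears the cyano group, and O6-C8 joins the oxygen of the nitrile oxide to the alkene carbon that bears the methoxy group. As drawn, no bond breaks outright, and every atom of both reactants stays in the product. C1-C8 drops to a single bond. C5-N7, a triple bond in the reactant, drops to a double bond in the product. N7-O6 is drawn as a single bond on both sides.

The first reactant is propionitrile oxide, a chain of the three atoms C5, N7 and O6. N7 carries a formal positive charge and O6 a formal negative charge, and both atoms are neutral as drawn in the product. C5 bears an ethyl group, its one substituent, and keeps it throughout. The second reactant is an alkene with one hydrogen and one substituent on each carbon. C8 bears a methoxy group through its oxygen, and C1 bears a cyano group through the nitrile carbon. The two groups stand trans across the C1-C8 double bond as drawn.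

At the saddle point the reacting atoms form a ring of five atoms: C5, N7, O6, C8 and C1. The product is an isoxazoline whose ring runs from C5 through N7, O6, C8 and C1 back to C5. There C5 still bears the ethyl group and is doubly bonded to N7. C8 is bonded to two oxygens, O6 of the ring and the oxygen of the methoxy group, and it keeps one hydrogen. C1 stands between C5 and C8, with the cyano group and one hydrogen. The ethyl and cyano groups therefore sit on neighbouring ring atoms, as do the cyano and methoxy groups. C8 and C1 are both drawn as stereocentres in the product.

A bond's progress is the share made of its change in Wiberg bond order from end to end of the path; the energies, electronic, in the gas phase, at B3LYP-D3(BJ)/def2-SVP, count from the complex of the two partners. The barrier comes to 17.7 kcal/mol, the reaction energy to -27.8 kcal/mol. At the saddle point C5-C1 measures 2.19 Å (bond order 0.30) and O6-C8 measures 2.25 Å (bond order 0.24). There the two forming bonds have come 28% of their way on the mean; in its class, 1,461 steps computed alike, the median is 26% and eight of ten lie between 21% and 31%: this step lies inside that span. Of these steps the half with a reaction energy of -34.6 kcal/mol or under has its saddle points at a median of 24%, the other half at 29%: in this class the bonds have come less far at the saddle points of the more downhill steps; this step is of the less downhill half. Three classes, computed alike and ordered by their median reaction energies, each with that median and, behind it, the median of how far the bonds have come at its saddle points: this step's own class, 1,461 steps: -34.6 kcal/mol, 26%; 209 steps of the kind a four-electron ring opening of a 2H-oxete: -27.6 kcal/mol, 48%; 382 steps of the kind an azide-tetrazole ring closure: +0.9 kcal/mol, 36%. Within 5 points of the median of this step's class: there lie eight of ten or more of its steps, and so much a next step of the class has to allow for; less far the more downhill that next step is. For steps of this kind the more reliable ωB97M-V/def2-TZVP puts the reaction energy about 10 kcal/mol lower than B3LYP-D3(BJ)/def2-SVP does, which would make it about -38 kcal/mol for this step. At ωB97M-V/def2-TZVP the median reaction energy for this step's class would be about -45 kcal/mol in place of -34.6 kcal/mol. At ωB97M-V/def2-TZVP the median reaction energy for the azide-tetrazole ring closure would be about -5 kcal/mol in place of +0.9 kcal/mol, so over half of the steps counted for it are downhill, not uphill.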